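Take the ring of six reacting atoms at the saddle point of this step, and read it from the reaction as drawn: `[H]/N=C(\N)[C:3](O)=[O:9].O[CH2:1][CH2:2][NH2:4]>>[H]/N=C(\N)[C:3](O)([OH:9])[CH2:1]O.[NH:4]=[CH2:2]`. Sorted by what happens to the bonds, this step stands with steps that start from two molecules, from a public data set, recomputed at one level, in which likewise a carbon-carbon bond forms, a hydrogen-oxygen bond forms, a carbon-carbon bond breaks, a hydrogen-nitrogen bond breaks, a carbon-nitrogen single bond becomes a double bond and a carbon-oxygen double bond becomes a single bond. The sorting looks at the changing bonds and at which of them share an atom, at nothing beyond in the molecules; the members hold up to 10 non-hydrogen atoms.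

What are the two molecules? Look at C3 in the left-hand molecule and you find a small acid: C3 carries a hydroxyl group, the doubly bonded O9 and one further carbon, and that carbon belongs to an amidine group, with an imine nitrogen and an amino group on it. Its partner is aminoethanol, a chain of two methylene carbons. You find a hydroxyl group on C1 and the amino nitrogen N4 on C2, and N4 bears H4 and one further hydrogen.

Which bonds do you lose? C1-C2 breaks, which cuts the chain of aminoethanol in two, and N4-H4 breaks as well. Which bonds are new? C1-C3 forms between the two molecules, and H4-O9 forms on the oxygen of the acid. Two bonds change their order: C3-O9 drops to a single bond, and C2-N4 rises to a double bond.

What do you have on the right? You again have two molecules. In one, C3 bears two hydroxyl groups, the amidine carbon and C1, and it now has four single bonds. The other is methanimine, where C2 is a methylene end doubly bonded to N4, and N4 bears one hydrogen.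

In this class two molecules meet at the saddle point; level, geometries and harmonic frequencies: B3LYP-D3(BJ)/def2-SVP; ideal gases, 298.15 K, 1 atm each; barriers count from the separated molecules. To the electronic barrier are added the changes in zero-point energy and thermal enthalpy and the entropy term, which is minus the temperature times the change in entropy. This step's barrier: 68.4 kcal/mol in electronic energy, 78.0 kcal/mol in free energy; the correction is +9.6 kcal/mol. The entropy term alone comes to +12.9 kcal/mol: at the saddle point two molecules move as one unit, and free motion has turned into vibration. The class is counted over 92 steps: their median correction is +11.3 kcal/mol, and four in five of them fall between +9.6 kcal/mol and +12.6 kcal/mol; the step told here lies at the lower end of that range. With 11.3 kcal/mol added, the electronic barrier met the barrier in free energy within 1.7 kcal/mol in at least four of five counted steps; the same serves for a further step of the class. 68.4 kcal/mol plus 11.3 kcal/mol makes 79.7 kcal/mol; computed: 78.0 kcal/mol; the gap, 1.7 kcal/mol, lies inside the margin.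

How often such an estimate holds was counted on some computed cases of the class; for further cases it may hold less often.

On the same geometries the more reliable ωB97M-V/def2-TZVP gives this step an electronic barrier of 82.2 kcal/mol.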